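Question: for the step `N#C[C:1](C#N)([C:7]#[N:3])[SiH3:8]>>N#C[C:1](C#N)=[C:7]=[N:3][SiH3:8]`, what barrier and what reaction energy belong to this saddle point at each level of theory, and how far do the values differ from one level to the next?

Answer: Si8-N3 has to be made and Si8-C1 has to be broken. In the reactant, C1 carries three cyano groups, one of them C7-N3, and the silyl group with Si8. In the product, Si8 stands on N3, and C1, C7 and N3 form a chain of cumulated double bonds, with the two remaining cyano groups still on C1. As drawn, C1-C7 is a single bond in the reactant and a double bond in the product, and C7-N3 is a triple bond in the reactant and a double bond in the product. As drawn, from left to right, this step is a 1,3 shift of silicon from carbon to nitrogen in alpha-silyl nitriles.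

The saddle point and the minima on both sides were optimised at B3LYP-D3(BJ)/def2-SVP in the gas phase. Every other level below is a single point on those geometries. Three questions are open. How high does the saddle point stand over the reactant? Does the product lie under the reactant, and by how much? How far does each other level move these values?

Here the energies begin, and energies are given in electronic energy at B3LYP-D3(BJ)/def2-SVP in the gas phase and a barrier is counted from the reactant at its lowest located minimum, unless something else is named. Reaching the saddle point takes a 37.0 kcal/mol barrier at B3LYP-D3(BJ)/def2-SVP in the gas phase, in electronic energy, above the reactant at its lowest located minimum. The step as a whole comes with a -13.2 kcal/mol reaction energy at B3LYP-D3(BJ)/def2-SVP in the gas phase, in electronic energy, between the reactant and the product, each at its lowest located minimum.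

The other levels come one after another, by their names. The basis set stays and the dispersion term is left out in B3LYP/def2-SVP. The climb to the saddle point comes out as a 37.2 kcal/mol barrier at B3LYP/def2-SVP//B3LYP-D3(BJ)/def2-SVP in the gas phase, in electronic energy, above the reactant at its lowest located minimum. For the whole step, the calculation has a -16.0 kcal/mol reaction energy at B3LYP/def2-SVP//B3LYP-D3(BJ)/def2-SVP in the gas phase, in electronic energy, between the reactant and the product, each at its lowest located minimum. In electronic energy in the gas phase, the change from B3LYP-D3(BJ)/def2-SVP to B3LYP/def2-SVP//B3LYP-D3(BJ)/def2-SVP moves the barrier, counted from the reactant at its lowest located minimum, by 0.2 kcal/mol: the two values count as about the same.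

Now the basis set changes too, to the one in B3LYP/6-31G(d). Passing the saddle point here costs a 37.2 kcal/mol barrier at B3LYP/6-31G(d)//B3LYP-D3(BJ)/def2-SVP in the gas phase, in electronic energy, above the reactant at its lowest located minimum. From end to end, the step shows a -13.5 kcal/mol reaction energy at B3LYP/6-31G(d)//B3LYP-D3(BJ)/def2-SVP in the gas phase, in electronic energy, between the reactant and the product, each at its lowest located minimum. In electronic energy in the gas phase, the change from B3LYP-D3(BJ)/def2-SVP to B3LYP/6-31G(d)//B3LYP-D3(BJ)/def2-SVP moves the barrier, counted from the reactant at its lowest located minimum, by 0.2 kcal/mol: the two values count as about the same.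

A different functional and a different basis set come in with M06-2X/6-311+G(d,p). The saddle point now stands at a 38.4 kcal/mol barrier at M06-2X/6-311+G(d,p)//B3LYP-D3(BJ)/def2-SVP in the gas phase, in electronic energy, above the reactant at its lowest located minimum. The step as a whole has a -8.1 kcal/mol reaction energy at M06-2X/6-311+G(d,p)//B3LYP-D3(BJ)/def2-SVP in the gas phase, in electronic energy, between the reactant and the product, each at its lowest located minimum. In electronic energy in the gas phase, the change from B3LYP-D3(BJ)/def2-SVP to M06-2X/6-311+G(d,p)//B3LYP-D3(BJ)/def2-SVP raises the barrier, counted from the reactant at its lowest located minimum, by 1.4 kcal/mol.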